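We start at the far end of `COc1cccc(OC)c1-c1n(-c2ccc(F)cc2)n[c:4]([C:1]([N:6]2[CH2:2]C[C@H](C(=O)O)[CH2:5]2)=[O:7])[cH:3]1`, compound P, with the dimethoxyphenyl ring, step onto the pyrazole that carries a fluorophenyl group on nitrogen, and arrive at C4, bonded to the carbonyl carbon C1. C1 holds O7 and N6, and N6 closes a pyrrolidine through C2 and C5, with a carboxylic acid on the ring carbon bonded to C5.

Now `C[C@H]1N(S(=O)(=O)c2c[nH]c3ncccc23)C[CH2:11][N:12]([C:10](c2csc(N)n2)=[O:9])[CH2:8]1`, compound Q. From the pyrrolopyridine we pass through a sulfonyl group into a piperazine, go round by C11 to N12, and meet the carbonyl carbon C10, which holds O9 and an aminothiazole.

The two moving parts are alike in outline: an azole on the carbonyl carbon, and a ring nitrogen flanked by two ring methylene carbons. They differ in the azole, pyrazole against thiazole, and in the ring on nitrogen, pyrrolidine against piperazine, where C8 is bonded to the carbon bearing a methyl group. The step, each time, is a rotation about the carbon-nitrogen bond of a tertiary amide. We follow both turns with one method. Both energies and geometries were computed with OrbMol v2 (a neural network potential).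

We walk compound P through its turn first. The side of O7 of compound P is held by C2 in the form it leaves and by C5 in the form it reaches. The torsion angle O7-C1-N6-C2 of compound P is about 0° in the form it leaves, 59° at the saddle and about 170° in the form it reaches. In the form it leaves the dihedral angle O7-C1-N6-C5 of compound P is about -170°, at the transition state -59°, in the form it reaches about 0°. C1-N6 of compound P goes from 1.35 Å in the form it leaves to 1.43 Å in the transition structure and to 1.35 Å in the form it reaches. The sum of the three bond angles at N6 of compound P is 360° in the form it leaves, about 330° at the saddle and 360° in the form it reaches. At the saddle point both groups on N6 of compound P lean toward O7, one on each face of the carbonyl plane. C1-C4 of compound P is 1.49 Å in the form it leaves, 1.47 Å in the transition structure and 1.49 Å in the form it reaches. The twist about C4-C1 (zero when flat) of compound P goes from about 15° in the form it leaves to about 0° at the transition state and to about 15° in the form it reaches. The scale is gas-phase electronic energy, from the starting form. Climbing from there, we reach a saddle point 16.4 kcal/mol above the start for compound P. One starting conformer of each molecule was followed. The end minus the start of compound P is 0.2 kcal/mol, too little to call one the lower.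

Compound Q now takes its own turn. The side of O9 of compound Q is held by C11 in the form it leaves and by C8 in the form it reaches. At the saddle point C10-N12 of compound Q comes to 1.43 Å; it is 1.36 Å in the form it leaves and 1.36 Å in the form it reaches. The turn passes through a saddle point 23.9 kcal/mol above the start for compound Q. OrbMol v2 approximates ωB97M-V in def2-TZVPD. Counted from the start, the final form of compound Q is 1.3 kcal/mol higher. A single saddle point was located for each molecule, and more may exist. Now we set the two side by side. Compound P passes over a barrier 7.5 kcal/mol lower than that of compound Q. On the board, the fluorophenyl ring belongs to P and the sulfonyl group to Q. These molecules differ in more than the groups next to the axis.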